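`CC[S@H+:3][SiH2-:9]`

Look at the left-hand structure the way you look at any drawing before you plan a reaction. The sulfur S3 carries an ethyl group and the hydrogen H3, and it is bonded to the silicon Si9, which holds two hydrogens of its own. The drawing puts a formal plus charge on S3 and a formal minus charge on Si9. Here is the whole change: `CC[S@H+:3][SiH2-:9]>>CC[S:3][SiH3:9]`. On the right, S3 keeps its ethyl group and its bond to Si9, Si9 holds three hydrogens, and both formal charges are gone. Reading the two sides against each other, Si9-H3 forms and S3-H3 breaks.

The step drawn here, read from left to right, is a shift of a hydrogen from sulfur to silicon in the Lewis adduct of a silylene with a single thiol molecule, the second half of the insertion into the S-H bond, computed in the gas phase.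

Three things are open for me. How high is the climb for H3? Does that figure move when I quote a different kind of energy? And where do I start counting?

For the figures that come, here the level is ωB97M-V/def2-TZVP//B3LYP-D3(BJ)/def2-SVP in the gas phase, energies are told in electronic energy and a barrier is measured from the reactant at its lowest located minimum, save where something else is named. The saddle point between these two structures comes with a 19.4 kcal/mol barrier above the reactant at its lowest located minimum, in electronic energy at ωB97M-V/def2-TZVP//B3LYP-D3(BJ)/def2-SVP in the gas phase.

Now I go through the kinds of energy in turn. Zero-point energy comes in next, and the calculation puts the step at a 17.3 kcal/mol barrier above the reactant at its lowest located minimum, in electronic energy with zero-point energy at ωB97M-V/def2-TZVP//B3LYP-D3(BJ)/def2-SVP in the gas phase. Enthalpy comes with a 17.1 kcal/mol barrier above the reactant at its lowest located minimum, in enthalpy at ωB97M-V/def2-TZVP//B3LYP-D3(BJ)/def2-SVP in the gas phase. For free energy, the step has a 17.2 kcal/mol barrier above the reactant at its lowest located minimum, in free energy (harmonic, 1 atm) at ωB97M-V/def2-TZVP//B3LYP-D3(BJ)/def2-SVP in the gas phase.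

The treatment of low modes after Grimme gives each vibration an entropy between that of a harmonic oscillator and that of a free rotor, the softer the vibration the closer to the rotor, and it leaves zero-point energy and enthalpy harmonic. With that treatment, the step carries a 17.4 kcal/mol barrier above the reactant at its lowest located minimum, in free energy (low modes after Grimme, 1 atm) at ωB97M-V/def2-TZVP//B3LYP-D3(BJ)/def2-SVP in the gas phase.

The standard state is the last switch. The harmonic treatment then gives a 17.2 kcal/mol barrier above the reactant at its lowest located minimum, in free energy (harmonic, 1 M) at ωB97M-V/def2-TZVP//B3LYP-D3(BJ)/def2-SVP in the gas phase. The low-mode treatment gives a 17.4 kcal/mol barrier above the reactant at its lowest located minimum, in free energy (low modes after Grimme, 1 M) at ωB97M-V/def2-TZVP//B3LYP-D3(BJ)/def2-SVP in the gas phase.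

That leaves the starting point. The count can also begin at the structure where the path itself starts, and from there the step has an 18.3 kcal/mol barrier above the minimum at the reactant end of the path, in electronic energy at ωB97M-V/def2-TZVP//B3LYP-D3(BJ)/def2-SVP in the gas phase.

Last comes where the step leads. The path ends with a reaction energy of -45.2 kcal/mol between the minima at the two ends of the path, in electronic energy at ωB97M-V/def2-TZVP//B3LYP-D3(BJ)/def2-SVP in the gas phase. The calculation also gives a reaction energy of -43.5 kcal/mol between the minima at the two ends of the path, in electronic energy at B3LYP-D3(BJ)/def2-SVP in the gas phase.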